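`CC[C:4](C)=[N+:3]=[N-:6].C[C:8]#[C:5]c1ccccn1`

Both reactions start from the same diazo compound, `CC[C:4](C)=[N+:3]=[N-:6]`. Its carbon C4 carries an ethyl and a methyl group, N3 stands between C4 and the end nitrogen N6, and the formal charges sit on N3 and N6. The alkyne partner has the triple bond C5-C8, with a methyl group on C8 in both reactions. The one change stands on C5. In the 2-pyridyl member the alkyne is `C[C:8]#[C:5]c1ccccn1`, where a ring carbon is bonded directly to C5 and the ring nitrogen is next to that carbon. In the cyanomethyl member the alkyne is `C[C:8]#[C:5]CC#N`, where a methylene group stands between C5 and the cyano group.

Which bonds does the varied group sit on? The 2-pyridyl reaction as drawn is `CC[C:4](C)=[N+:3]=[N-:6].C[C:8]#[C:5]c1ccccn1>>CC[C@:4]1(C)[N:3]=[N:6][C:8](C)=[C:5]1c1ccccn1`. C4-C5 forms, N6-C8 forms, and the product holds a ring of five atoms. C4-N3 drops to a single bond, and C5-C8 is a double bond in the product. The varied group therefore sits on an atom that gains a bond, at one end of the new bond C4-C5.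

What does the exchange on C5 do to the barrier? For all energies here, unless something else is named, barriers are counted from the separated molecules and given in electronic energy, in the gas phase, at ωB97M-V/def2-TZVP//B3LYP-D3(BJ)/def2-SVP. In the calculation, from the cyanomethyl member to the 2-pyridyl member the barrier in electronic energy above the separated molecules at ωB97M-V/def2-TZVP//B3LYP-D3(BJ)/def2-SVP in the gas phase goes down by 3.3 kcal/mol, from 13.2 kcal/mol to 9.9 kcal/mol.

How far has each new bond come at the transition state? C5 carries the varied group, so the bond to ask about is C4-C5, and then N6-C8. Bond orders are Wiberg bond orders in the IAO basis and charges are IAO charges, at B3LYP-D3(BJ)/def2-SVP. Set side by side, the two members are about the same in the share of its change in bond order that C4-C5 has made, the share of its change in bond order that N6-C8 has made, the charge on N6, the charge on C5 and the charge on C8, all at the transition state. For the position of the saddle point on the path, the transition state is early in both members.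

What, then, of C4, the atom that meets C5? The charge on C4 at the transition state of the 2-pyridyl member, 0.05 e, is more positive than that at the transition state of the cyanomethyl member, 0.02 e.

Where does the step end? Both products carry the five-membered ring with the varied group on C5. For the two sides of the step, the reaction energy in electronic energy between the separate, relaxed molecules of the two sides at ωB97M-V/def2-TZVP//B3LYP-D3(BJ)/def2-SVP in the gas phase for the cyanomethyl member, -62.0 kcal/mol, and that for the 2-pyridyl member, -62.8 kcal/mol, are about the same.

How far does the effect on the barrier hang on the method? For the method that produced the geometries, the barrier in electronic energy above the separated molecules at B3LYP-D3(BJ)/def2-SVP in the gas phase for the 2-pyridyl member, 6.0 kcal/mol, is lower than that for the cyanomethyl member, 10.1 kcal/mol.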